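`CC1(C)C=C(n2cccc2[C:3](C)=[O:1])c2cc(C#N)ccc2O1.[IrH+:7]<-1<-2<-3<-4<-5([O:4]CC[NH:6]1C)<-[cH]1[cH]5[cH-]4[cH]2[cH]31`

The organic partner is an acetylpyrrole: C3 carries O1 and a methyl group and is bonded to the pyrrole ring beside its nitrogen, and that nitrogen is bonded to a dimethylchromene bearing a nitrile. This ketone meets an iridium complex: `CC1(C)C=C(n2cccc2[C:3](C)=[O:1])c2cc(C#N)ccc2O1.[IrH+:7]<-1<-2<-3<-4<-5([O:4]CC[NH:6]1C)<-[cH]1[cH]5[cH-]4[cH]2[cH]31>>CC1(C)C=C(n2cccc2[C@H:3](C)[OH:1])c2cc(C#N)ccc2O1.[Ir+:7]<-1<-2<-3<-45([O:4]CC[N:6]5C)<-[cH]5[cH-]4[cH]3[cH]1[cH]52`. The step is the reduction of a carbonyl group by an iridium hydride and the amine bound beside it. In the starting complex Ir7 bears cyclopentadienyl and an amino alkoxide. H7 sits on Ir7 and H6 on N6, the amine nitrogen of the chelate, which an ethylene chain joins to O4. The charges drawn on the metal and on its ring cancel, and the complex is neutral. The neural network potential OrbMol v2 produced both energies and geometries. At the start and at the end the two molecules lie together as a single complex. As drawn, C3-H7 and O1-H6 form while Ir7-H7 and N6-H6 break.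

The forecaster saw the drawing, the kind of step, the method and a note on the starting form, and no number. The forecaster took the metal for a neutral, saturated centre, with cyclopentadienyl and the alkoxide pushing electron density onto iridium and leaving H7 strongly hydridic. It judged H6 acidic enough to hydrogen-bond to O1, so the start was probably a bound pair, and no cost of bringing the partners together entered the barrier. It pictured a concerted but uneven passage through a ring of atoms, with H7 reaching C3 first and H6 shifting from N6 to O1 late, as charge gathered on O1. The electron-rich pyrrole ring made the ketone a poor acceptor, and any twist from the chromene group restored only part of its electrophilicity, which was taken to raise the barrier and move the saddle point later. The nitrile seemed too remote to help much. Contact between the ring on C3 and cyclopentadienyl was thought to offset a little crowding, while the small chelate left the approach open. The strong iridium-hydrogen bond, it reasoned, had to stretch noticeably.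

The aromatic ring on C3 faces the ring ligand of Ir7, and the opposite arrangement was not computed. At the start Ir7-H7 is 1.58 Å, at the transition state 1.99 Å, and the guess of 1.73 Å for Ir7-H7 at the saddle lay 0.26 Å too short. C3-H7 is 1.19 Å at the transition state and 1.10 Å at the end; on C3-H7 in the transition state the forecaster said 1.55 Å, which is 0.36 Å too long. N6-H6 is 1.02 Å at the start and 1.17 Å at the saddle. The hydride still bridges metal and carbon at the saddle point, nearer to carbon, while the proton is on the move. The angle Ir7-H7-C3 measures 148° at the transition state, and the angle N6-H6-O1 is 165° in the transition state. O1-C3 stands at 1.34 Å in the transition structure, against 1.22 Å at the start and 1.41 Å at the end. At the saddle point Ir7-N6 is 2.09 Å; it is 2.14 Å at the start and 1.90 Å at the end. Ir7-O4 goes from 2.06 Å at the start to 1.98 Å in the transition state and to 2.01 Å at the end. At the end O1-H6 measures 0.99 Å. No length is given for O1-H6 at the transition state, where the method is less sure. OrbMol v2 aims to copy ωB97M-V/def2-TZVPD, and a small network trained at this level on like steps corrected its electronic energies. Zero-point energy is not part of the electronic energies, and a hydrogen moves in this step. Values are gas-phase electronic energy, measured from the first minimum. This step has a barrier of 24.7 kcal/mol. The barrier counts from a single conformer and arrangement of the partners, and a lower one is not ruled out. The guess of 11.0 kcal/mol for the barrier proved 13.7 kcal/mol too low. End minus start comes to -0.6 kcal/mol, and the two count as level.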